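The forecaster's first thought on seeing `[CH2:3]=[N+:1]=[N-:9].Fc1c(F)c(F)c([C:6]#[CH:2])c(F)c1F>>Fc1c(F)c(F)c([C:6]2=[CH:2][CH2:3][N:1]=[N:9]2)c(F)c1F` was that the carbon end of the diazo group should be the electron-rich end and should attack the alkyne. As drawn, from left to right, this step is a 1,3-dipolar cycloaddition of a diazo compound to an alkyne. Partner A is `[CH2:3]=[N+:1]=[N-:9]`, which bears N1, C3 and N9, and partner B is `[CH:2]#[C:6]c1c(F)c(F)c(F)c(F)c1F`, which bears C2 and C6.

The drawing already tells a synthetic chemist a good deal. C3 is the carbon of the diazo group, N1 is the middle nitrogen and N9 is the terminal nitrogen. C2 is the terminal alkyne carbon, and C6 is the alkyne carbon that carries the pentafluorophenyl ring. Two bonds must form, C3-C2 and N9-C6, and they close a ring of five atoms. Follow the atoms around that ring: C6 is joined to C2, C2 to C3, C3 to N1, N1 to N9, and N9 back to C6. C3-N1 drops to a single bond as drawn. In the product, C6 and C2 are drawn with a double bond between them, and so are N1 and N9. C2 keeps its hydrogen, C3 keeps its two, and the five fluorines stay on the aromatic ring.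

The forecaster reasoned that the nucleophilic C3 would lead, so C3-C2 should be the shorter partial bond at the transition state and N9-C6 the longer one. It reasoned that the fluorinated ring would lower the empty orbital of the alkyne, which should speed the addition. Bending the linear alkyne should still cost some energy. The forecaster inferred a figure for the barrier from these two effects. The forecaster reasoned that a ring with two new bonds should release plenty of energy. It concluded that the transition state should lie early, with both new bonds still long and the alkyne only partly bent.

Now the calculation. The level is ωB97X-D/def2-TZVP//B3LYP-D3(BJ)/def2-SVP in the gas phase and the energies are given in electronic energy, unless something else is named; a barrier is counted from the separated molecules.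

Getting each partner into shape is the first cost of the climb. The electronic distortion energy of partner B at B3LYP-D3(BJ)/def2-SVP in the gas phase, 8.0 kcal/mol, is smaller than that of partner A, 13.9 kcal/mol. On the books of the climb, the 13.9 kcal/mol of electronic energy to distort partner A, the 8.0 kcal/mol of electronic energy to distort partner B and the electronic interaction energy of -11.7 kcal/mol between them add up to the barrier of 10.2 kcal/mol in electronic energy above the separated molecules at B3LYP-D3(BJ)/def2-SVP in the gas phase. In the calculation, the climb comes out as a barrier of 15.5 kcal/mol in electronic energy above the separated molecules at ωB97X-D/def2-TZVP//B3LYP-D3(BJ)/def2-SVP in the gas phase. The blind forecast of 11.0 kcal/mol for the barrier in electronic energy above the separated molecules at ωB97X-D/def2-TZVP//B3LYP-D3(BJ)/def2-SVP in the gas phase was 4.5 kcal/mol too low. Between the two ends of the step stands a -55.0 kcal/mol reaction energy in electronic energy between the separate, relaxed molecules of the two sides at ωB97X-D/def2-TZVP//B3LYP-D3(BJ)/def2-SVP in the gas phase.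

What do the two new contacts look like at the top of the climb? The optimised structure has C3-C2 measuring 2.16 Å at the transition state. The forecast of 2.25 Å for C3-C2 was 0.09 Å too long, which counts as a hit. The second contact shows N9-C6 measuring 2.52 Å. The forecast of 2.55 Å for N9-C6 was 0.03 Å too long, which counts as a hit. The finished ring has C3-C2 measuring 1.49 Å at the product end of the path and N9-C6 measuring 1.44 Å.

Lengths are one gauge and bond orders another: by bond order is meant the Wiberg bond order in the IAO basis, by charge the IAO charge, at B3LYP-D3(BJ)/def2-SVP. Around the ring, the bonds already present in the partners carry a bond order of 1.31 for C3-N1 at the transition state, a bond order of 2.52 for C2-C6 and a bond order of 2.34 for N1-N9. For the two new bonds, the bond order of N9-C6 at the transition state, 0.18, is smaller than that of C3-C2, 0.35. C3-C2 stands at 33% of its change in bond order at the transition state, and N9-C6 stands at 17% of its change in bond order. The computed structure has a synchronicity of 0.67 at the transition state. The crossing of the top shows up as a single imaginary frequency of 455i cm-1, and C3-C2 makes up 76% of the stretching of the two forming bonds in the imaginary mode. Along the path C3-C2 changes before N9-C6. Along the path the bonds change in one stage. The two forming bonds have made 25% of their change in bond order on average at the transition state. The blind forecast that the transition state would be early holds: the transition state is early.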